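Notes for later, one step, as drawn: `C[C:6]([CH:8]=[CH2:4])=[CH2:7].c1cc(C[CH:5]=[O:1])ccn1>>C[C:6]1=[CH:8][CH2:4][C@@H:5](Cc2ccncc2)[O:1][CH2:7]1`.

The forecaster's first thought on seeing these structures was that the aldehyde should be a poor partner for the diene without a Lewis acid. It reasoned that the barrier should carry the full cost of the missing catalyst. The forecaster thought the nitrogen-bearing ring behind the methylene would pull on the carbonyl only mildly, and that the carbonyl would accept electrons only slightly better for it.

As drawn, from left to right, this step is a hetero-Diels-Alder reaction of a diene with a heterodienophile.

To fix the names: partner A is `[CH2:4]=[CH:8][C:6](=[CH2:7])C`, which bears C4, C6, C7 and C8, and partner B is `[O:1]=[CH:5]Cc1ccncc1`, which bears O1 and C5.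

Reading the drawing, C4 and C7 are the two methylene ends of the diene. C4 sits on C8, and C7 sits on C6, which also bears the methyl group. The aldehyde supplies C5 and O1, and its side chain runs through a methylene to the nitrogen-bearing ring. That ring and the methyl group are drawn alike on both sides. As drawn, two bonds form: C4-C5 and C7-O1. Closing them gives a six-membered ring in the product, made of C4, C5, O1, C7, C6 and C8. Along the way C4-C8 drops to a single bond, C6-C7 drops to a single bond, C5-O1 drops to a single bond, and C8-C6 rises to a double bond. In the product C5 is a stereocentre, bearing hydrogen, O1, C4 and the side chain. The transition state on this path is exo, and its reacting atoms form a ring of six.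

The forecaster reasoned that C5 would be the electrophilic site of the aldehyde. It expected C4 to attack there with the oxygen closing late. It thought the methyl on C6 would make C7 a somewhat harder end to reach. The forecaster expected one distance for C4-C5 and a clearly longer one for C7-O1. The forecaster judged that one bond fairly advanced and the other weakly developed would mean a central transition state.

Now the calculation. The saddle point has a single imaginary frequency of 532i cm-1, and the path has a single stage.

The carbon-carbon contact comes next: the optimised structure has a C4-C5 distance of 2.05 Å at the transition state. The forecast of 2.08 Å for C4-C5 came out 0.03 Å too long, which counts as a hit.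

Across the ring, the same structure shows a C7-O1 distance of 2.06 Å. The forecast of 2.50 Å for C7-O1 came out 0.44 Å too long.

The finished ring has a C4-C5 distance of 1.53 Å at the product end of the path and a C7-O1 distance of 1.41 Å.

How far has each bond come at the saddle point? A note on terms: by bond order is meant the Wiberg bond order in the IAO basis, by charge the IAO charge, at B3LYP-D3(BJ)/def2-SVP. Around the diene frame there is a bond order of 1.39 for C8-C6 at the transition state, a bond order of 1.43 for C4-C8 and a bond order of 1.46 for C6-C7. The carbonyl comes with a bond order of 1.45 for C5-O1. For the new contacts, the bond order of C4-C5 at the transition state, 0.46, is larger than that of C7-O1, 0.34. C4-C5 has covered 47% of the way to its product bond order at the transition state, and C7-O1 has covered 35% of the way to its product bond order. The two forming bonds have made 41% of their change in bond order on average. C4-C5 makes up 62% of the stretching of the two forming bonds in the imaginary mode, and C7-O1 makes up 38% of the stretching of the two forming bonds in the imaginary mode. The two forming bonds show a synchronicity of 0.86 at the transition state. As for the look of the saddle point as a whole, the blind forecast that the transition state would be central holds: the transition state is central.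

Charge moves between the molecules as well: partner A has given up 0.22 e of charge at the transition state, and partner B has taken up 0.22 e of charge at the transition state. On the orbital side, the gap from the HOMO of partner B to the LUMO of partner A at B3LYP-D3(BJ)/def2-SVP, 6.2 eV, is larger than the gap from the HOMO of partner A to the LUMO of partner B at B3LYP-D3(BJ)/def2-SVP, 5.3 eV.

What does it cost to bend the two molecules into shape, and what comes back? Energies now, with one convention: unless something else is named, barriers are counted from the separated molecules and given in electronic energy, in the gas phase, at ωB97M-V/def2-TZVP//B3LYP-D3(BJ)/def2-SVP. For the bending, the electronic distortion energy of partner B at B3LYP-D3(BJ)/def2-SVP in the gas phase, 14.4 kcal/mol, is smaller than that of partner A, 27.4 kcal/mol. Against that stands an electronic interaction energy of -22.4 kcal/mol between the two distorted partners at the transition state at B3LYP-D3(BJ)/def2-SVP in the gas phase.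

And the energy of the whole step? The calculation gives a reaction energy that comes to -29.9 kcal/mol between the separate, relaxed molecules of the two sides, in electronic energy at ωB97M-V/def2-TZVP//B3LYP-D3(BJ)/def2-SVP in the gas phase.

How high is the climb? One figure for it is a barrier of 19.3 kcal/mol above the separated molecules, in electronic energy at B3LYP-D3(BJ)/def2-SVP in the gas phase. The second figure is a barrier of 25.8 kcal/mol above the separated molecules, in electronic energy at ωB97M-V/def2-TZVP//B3LYP-D3(BJ)/def2-SVP in the gas phase. The blind forecast of 26.5 kcal/mol for the barrier in electronic energy above the separated molecules at ωB97M-V/def2-TZVP//B3LYP-D3(BJ)/def2-SVP in the gas phase came out 0.7 kcal/mol too high, which counts as a hit.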